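Which bonds change in the step `C[N+:5](C)([O-:3])[CH2:7]/[CH:6]=[CH:1]/c1cccnc1>>C[N:5](C)[O:3][C@H:1](c1cccnc1)[CH:6]=[CH2:7]`, and what barrier does the calculation give for it?

C1-O3 must form and C7-N5 must break. The step drawn here, read from left to right, is a [2,3]-Meisenheimer rearrangement of an allylic amine oxide.

The reactant is a neutral molecule drawn with two formal charges: N5 is positive and carries two methyl groups, and O3 is negative and bonded to N5 alone. The fourth substituent of N5 is the methylene carbon C7. C7 is bonded to C6, and C6 is joined by a trans double bond to C1. C1 bears one hydrogen and a pyridine ring, attached through the ring carbon next but one to the ring nitrogen. In the product, C1 is a stereocentre, drawn as a single enantiomer, with four different substituents: hydrogen, O3, C6 and the pyridine ring. O3 links C1 to N5, a neutral nitrogen bearing the two methyl groups. C1-C6 drops to a single bond and C6-C7 rises to a double bond, with C7 as a terminal methylene group. The product has no formal charges.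

The barriers told here are electronic energies, all at B3LYP-D3(BJ)/def2-SVP; the geometries are those optimised in the gas phase, and a solvent model enters by single-point energies on them; each barrier stands above the reactant at its lowest located minimum. For this step the calculation gives a barrier of 13.7 kcal/mol in a conductor-like polarizable continuum model of acetonitrile and of 12.8 kcal/mol in the SMD (solvation model based on density) continuum model of acetonitrile: the change of model shifts the barrier by -0.9 kcal/mol. Across the 89 steps counted in this class, eight of ten shifts lie from -1.5 kcal/mol to -0.8 kcal/mol, around a median of -1.0 kcal/mol; this step, itself counted, lies within that span. If a further step of this class is in question, take 1.0 kcal/mol off its barrier in the conductor-like model of acetonitrile to estimate the one in the SMD model of acetonitrile; the margin that goes with the estimate is 0.5 kcal/mol, the farthest that the span runs from its median; such a margin leaves each model's own error aside. For the step at hand, 13.7 kcal/mol less 1.0 kcal/mol gives 12.7 kcal/mol; the calculation in the SMD model of acetonitrile gives 12.8 kcal/mol, so that 0.1 kcal/mol lies between the two, inside the margin; had nothing been taken off, 0.9 kcal/mol would lie between the two. On the same geometries the more reliable ωB97M-V/def2-TZVP puts this step's gas-phase barrier 11.0 kcal/mol higher than B3LYP-D3(BJ)/def2-SVP does.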